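`C[C:8]1=[C:1](C)C[N:2](N)[C:6]1=[O:9]`

Student: If I quote a barrier for this ring contraction, how much does the number depend on the level at which it is quoted?

Tutor: Begin with the bonds. N2-C1 forms and N2-C6 breaks. The reactant `C[C:8]1=[C:1](C)C[N:2](N)[C:6]1=[O:9]` is a five-membered ring in which N2, the nitrogen that carries the amino group, is bonded to the carbonyl carbon C6. C6 is bonded to C8, and C8 is doubly bonded to C1; each of these two alkene carbons carries a methyl group. In the product `C[C:8](=[C:6]=[O:9])[C:1]1(C)C[N:2]1N` N2 has let go of C6 and is attached to C1, so a three-membered ring of C1, the methylene carbon and N2 has closed. In the drawn structures C8-C1 drops to a single bond, and C6-C8 rises to a double bond. C6 is then doubly bonded on both sides, to C8 and to O9, and hangs outside the small ring. At the saddle point the reacting atoms form a ring of four atoms.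

The saddle point and the minima on both sides of it were optimised at B3LYP-D3(BJ)/def2-SVP; every other level is a single point on those geometries. That leaves two questions. How high is the climb at the geometry's own level? How does the number move when the level is changed?

An energy needs a convention, and here barriers are counted from the minimum at the reactant end of the path; unless something else is named they are given in electronic energy, in the gas phase, at B3LYP-D3(BJ)/def2-SVP. For this step the calculation finds an 82.4 kcal/mol barrier in electronic energy above the minimum at the reactant end of the path at B3LYP-D3(BJ)/def2-SVP in the gas phase. The product end lies at a reaction energy in electronic energy between the minima at the two ends of the path at B3LYP-D3(BJ)/def2-SVP in the gas phase that comes to 59.0 kcal/mol.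

Now keep the basis set and take away the correction term in the level's name. The single points yield an 82.8 kcal/mol barrier in electronic energy above the minimum at the reactant end of the path at B3LYP/def2-SVP//B3LYP-D3(BJ)/def2-SVP in the gas phase. As for the shift, set against B3LYP-D3(BJ)/def2-SVP, B3LYP/def2-SVP//B3LYP-D3(BJ)/def2-SVP moves the barrier, counted from the minimum at the reactant end of the path, by 0.3 kcal/mol, which counts as about the same, both in electronic energy in the gas phase. The same single points lead to a reaction energy in electronic energy between the minima at the two ends of the path at B3LYP/def2-SVP//B3LYP-D3(BJ)/def2-SVP in the gas phase that comes to 58.9 kcal/mol.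

The remaining level changes both parts of the name. On the same structures it returns an 82.7 kcal/mol barrier in electronic energy above the minimum at the reactant end of the path at M06-2X/def2-TZVP//B3LYP-D3(BJ)/def2-SVP in the gas phase, and with it a reaction energy in electronic energy between the minima at the two ends of the path at M06-2X/def2-TZVP//B3LYP-D3(BJ)/def2-SVP in the gas phase that comes to 52.8 kcal/mol. For the barrier, set against B3LYP-D3(BJ)/def2-SVP, M06-2X/def2-TZVP//B3LYP-D3(BJ)/def2-SVP moves the barrier, counted from the minimum at the reactant end of the path, by 0.3 kcal/mol, which counts as about the same, both in electronic energy in the gas phase.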